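The bonds to make and to break, read off `Fc1c(F)c(F)c([C:7]([CH:4]=[C:9]=[O:5])=[O:6])c(F)c1F.[CH:8]#[CH:10]>>Fc1c(F)c(F)c(-[c:7]2[cH:4][c:9](=[O:5])[cH:10][cH:8][o:6]2)c(F)c1F`: O6-C8 and C9-C10 are the two new bonds, and no bond is lost outright. As drawn, from left to right, this step is a [4+2] cycloaddition of an alpha-oxoketene with an alkyne to a 4H-pyran-4-one.

The alpha-oxoketene is `[O:5]=[C:9]=[CH:4][C:7](=[O:6])c1c(F)c(F)c(F)c(F)c1F`. Its backbone is a chain of three carbons. C7 is a carbonyl carbon, double-bonded to O6 and carrying the pentafluorophenyl group, whose six-membered ring bears five fluorines. C4 stands next in the chain and bears one hydrogen. C9 closes the chain as the ketene carbon, double-bonded to both C4 and O5, and it bears nothing else. The alkyne is plain acetylene, `[CH:8]#[CH:10]`: C8 and C10 share a triple bond, and each bears one hydrogen, with no substituent at either end.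

Reading along the chain, the atoms O6, C7, C4 and C9 make up the four-atom partner of the alkyne, with O6 and C9 as its two ends. C8 goes to O6, and C10 goes to C9. The drawn bonds between those ends shift as well. O6-C7 drops to a single bond. C7-C4 rises to a double bond. C4-C9 drops to a single bond. On the alkyne side, C8-C10 drops from a triple to a double bond.

New in `[O:5]=[c:9]1[cH:10][cH:8][o:6][c:7](-c2c(F)c(F)c(F)c(F)c2F)[cH:4]1` is a six-membered ring closed through O6-C8 and C9-C10, with O6 as its one ring oxygen, O5 as a carbonyl oxygen on C9, and the pentafluorophenyl group on C7.

Electronic energies in the gas phase, barriers from the separated molecules; both levels on geometries from B3LYP-D3(BJ)/def2-SVP. Between B3LYP-D3(BJ)/def2-SVP and ωB97M-V/def2-TZVP this step's barrier moves by +7.7 kcal/mol: from 14.0 kcal/mol to 21.7 kcal/mol. In its class, 127 steps computed alike, the same change comes to +7.4 kcal/mol in the median and to between +6.1 kcal/mol and +8.2 kcal/mol in eight of ten: this step lies inside that span. What to allow for on a next step of this class computed alike: 1.3 kcal/mol around the barrier at B3LYP-D3(BJ)/def2-SVP with the class's median added, as in eight of ten or more of these steps. On this step itself 14.0 kcal/mol with the median added gives 21.4 kcal/mol, 0.3 kcal/mol from the 21.7 kcal/mol at ωB97M-V/def2-TZVP: within that allowance; with nothing added the two barriers lie 7.7 kcal/mol apart; this step is itself among the 127 steps counted.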